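The bonds to be made and broken are read from `C[Si](C)(C)C/[CH:1]=[CH:7]/[CH2:9][O:3][C:8]#[N:4]>>C[Si](C)(C)C[C@@H:1]([CH:7]=[CH2:9])[N:4]=[C:8]=[O:3]`: N4-C1 forms and O3-C9 breaks. The step drawn here, read from left to right, is a [3,3]-sigmatropic rearrangement of an allylic cyanate or thiocyanate to an isocyanate or isothiocyanate. The reactant `C[Si](C)(C)C/[CH:1]=[CH:7]/[CH2:9][O:3][C:8]#[N:4]` is an open chain. Its allylic unit runs C1, C7, C9, with the double bond C1-C7 drawn trans and C9 a methylene carbon. C9 carries O3, and O3 carries the cyano group, whose carbon C8 is joined to the terminal nitrogen N4 by a triple bond. C8 has O3 and N4 as its only neighbours, and N4 has C8 as its only neighbour. At the other end of the allylic unit, C1 bears one hydrogen and a trimethylsilylmethyl substituent: a methylene group joined to a silicon atom that also holds three methyl groups. C7 bears one hydrogen. The substituent stays attached to C1, and no bond at silicon changes. The oxygen end of the cyanate unit is lost from C9, and its nitrogen end becomes bonded to C1, the opposite terminus of the allylic unit. Four further bonds change in order: C1-C7 drops to a single bond, C7-C9 rises to a double bond, C8-O3 rises to a double bond, and N4-C8 goes from triple to double. At the saddle point the reacting atoms C1, C7, C9, O3, C8 and N4 form a ring of six atoms. In the product `[CH2:9]=[CH:7][C@H:1](C[Si](C)(C)C)[N:4]=[C:8]=[O:3]`, C1 is a saturated stereocentre, drawn with one configuration, that bears the new vinyl group and the new isocyanate group through N4. Electronic energies in the gas phase, barriers from the reactant at its lowest located minimum; both levels on geometries from B3LYP-D3(BJ)/def2-SVP. Between M06-2X/def2-TZVP and ωB97M-V/def2-TZVP this step's barrier moves by -2.3 kcal/mol: from 19.9 kcal/mol to 17.6 kcal/mol. For that change the class's median is -2.2 kcal/mol over 165 steps computed alike; eight of ten lie between -2.8 kcal/mol and -1.1 kcal/mol; this step lies inside that span. A next step of this class computed alike: its barrier at M06-2X/def2-TZVP plus the class's median, give or take 1.1 kcal/mol, is what to expect at ωB97M-V/def2-TZVP: it held in eight of ten or more of these steps. Tried on this step: 17.7 kcal/mol expected, 17.6 kcal/mol found at ωB97M-V/def2-TZVP: off by 0.1 kcal/mol, inside the allowance.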